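Every bond stays in place on both sides of this step, and each ring atom keeps its neighbours. I start from the drawing. `O1[C@@H](C)[C@H]([C@@H](O)[C@@H]([C@@H]1NC(=O)[C@H]1CCCC[C@H]1N[C:9]([C@@H:1]1[C@@H:5]([C:11](=O)OC)[CH2:6][C@H:4]([OH:3])[C@H:10]([OH:8])[CH2:2]1)=O)O)O` Behind the structures and energies stands a neural network potential named OrbMol v2. I take the six-membered carbon ring C5-C6-C4-C10-C2-C1 as the moving part. What happens here is a cyclohexane ring moving out of its chair. I read an ester on C5, an amide arm on C1, and hydroxyl groups on C4 and C10. The arm runs through a second carbon ring out to a sugar ring. C11 on C5 is equatorial, O3 on C4 is axial, O8 on C10 is equatorial and C9 on C1 is equatorial in the starting chair. A chair with an axial group need not be the lower of the ring's two chairs.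

The forecaster started from the bare ring, where leaving a chair for a twist-boat has a familiar cost at the crest and leaves the product some way above the start. The starting chair looked comfortable to the forecaster, with the ester and the amide arm trans and both equatorial, and only the small hydroxyl on C4 axial, facing nothing but hydrogens across the ring, which left little strain to release. At the crest, the forecaster reasoned, the bonds around the ring would be forced towards eclipsing, and the carbonyl groups on neighbouring C5 and C1 would resist this while the contact between the adjacent hydroxyls stretched. The side chains could rotate to compensate, however, and the forecaster therefore placed the barrier near the bare ring's value, without a large rise. In the twist-boat the forecaster saw the ester and amide staying roughly pseudo-equatorial, and the hydroxyl on C4 swinging until its hydrogen H3 could reach the ester carbonyl on C5 or stay with O8. In the gas phase such a contact seemed likely to repay a little ring strain, and the forecaster put the product slightly below the bare ring's gap.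

Now I turn to the calculation. From the chair the ring moves to a twist-boat. The ring's puckering amplitude moves from 0.58 Å through 0.59 Å at the transition state to 0.77 Å. I follow the side groups next. The group joined through C4-O3 turns as well. Numbers mean gas-phase electronic energy, measured from the starting form. The step costs a barrier of 14.8 kcal/mol. One initial conformer lies behind the barrier. The forecast of 10.5 kcal/mol for the barrier turned out 4.3 kcal/mol too low. The step ends 6.4 kcal/mol above its start. For the end minus the start the forecast stood at 4.5 kcal/mol, 1.9 kcal/mol too low. The potential stands in for ωB97M-V/def2-TZVPD. I also note a return barrier of 8.4 kcal/mol. This is the first leg of a ring inversion; the way on to the other chair was not computed.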